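Let me read the drawing before anything else. `C[CH:7]=[O:8].C[CH:5](C)[CH2:1][OH:3]>>C[CH:7]([OH:8])[CH:5](C)C.[O:3]=[CH2:1]` C7 carries a methyl group, a hydrogen and a double bond to O8, so that partner is an aldehyde. C1 is a methylene carbon with O3 on it, and O3 carries H3. C5 sits right next to C1 and bears two methyl groups and a hydrogen. So the other partner is a primary alcohol with a branch beside its carbinol carbon. Neither partner carries a formal charge.

Now the other side of the arrow. C5 sits on C7 there, and the former H3 sits on O8. C1 ends with its two hydrogens and a double bond to O3, so it leaves as formaldehyde. I list what must change. C5-C7 forms. H3-O8 forms. C5-C1 breaks. O3-H3 breaks. C1-O3 rises to a double bond. C7-O8 drops to a single bond. That is two bonds formed and two broken. I trace the atoms: C5, C7, O8, H3, O3, C1. At the transition state these make a ring of six atoms. An isopropyl group travels from C1 to C7, and H3 travels from O3 to O8.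

Now I set down what a forecaster expected from the structures alone. The forecaster pictured a transfer like a hydride shift between an alcohol and a carbonyl, with an alkyl fragment moving in place of the hydrogen. The forecaster reasoned that a full carbon-carbon sigma bond would have to break and another would have to form in one event, with no metal or charge to assist. It argued that this cleavage of an unactivated bond should cost more than an ordinary hydrogen transfer of the same topology. The branching at C5 should help a little, and the methyl group on C7 should cost a little. It guessed a figure for the barrier on that reasoning. The forecaster judged the reaction close to thermoneutral, so the transition state should sit midway and be central. The forecaster thought the hydrogen transfer the cheap motion, so H3-O8 should change before C5-C7. It expected no hidden intermediate, only one asynchronous passage in a single stage.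

I turn to the calculation and fix the terms. The level is B3LYP-D3(BJ)/def2-SVP in the gas phase and the energies are given in electronic energy, unless something else is named; a barrier is counted from the complex of the two partners. By bond order is meant the Wiberg bond order in the IAO basis, by charge the IAO charge.

I walk the path from the reactant end. I watch two pairs of bonds: the pair at H3 and the pair at C5. I stop on the climb and look at all four.

25% into the stretch of the path in which the bonds change, the electronic energy at B3LYP-D3(BJ)/def2-SVP in the gas phase stands at 59.2 kcal/mol above the complex of the two partners; C5-C7 is 2.52 Å long (bond order 0.08), H3-O8 is 1.53 Å long (0.15), C5-C1 is 2.01 Å long (0.77), O3-H3 is 0.99 Å long (0.71).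

Next I ask where the saddle point lies. The transition state comes at 49% of the stretch of the path in which the bonds change. The blind forecast that the transition state would be central holds: judged by how far the bond changes have come, the transition state is central.

I commit to that position. How high is the saddle point? The calculation finds a 75.3 kcal/mol barrier in electronic energy above the complex of the two partners at B3LYP-D3(BJ)/def2-SVP in the gas phase. Next to that comes an 82.2 kcal/mol barrier in electronic energy above the complex of the two partners at ωB97M-V/def2-TZVP//B3LYP-D3(BJ)/def2-SVP in the gas phase. As for the height, the blind forecast of 46.0 kcal/mol for the barrier in electronic energy above the complex of the two partners at B3LYP-D3(BJ)/def2-SVP in the gas phase lies 29.3 kcal/mol under the calculated value.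

Then the question of timing. Do the four bonds change together or one after the other? I take the two breaking bonds. C5-C1 is half changed at 46% of the stretch of the path in which the bonds change, and O3-H3 is half changed at 49% of that stretch. I take the two forming bonds. C5-C7 is half changed at 53% of that stretch, and H3-O8 is half changed at 49% of that stretch. I look once more at the hydrogen on its way across. At the transition state, O3-H3 and H3-O8 are about equally far along. On the sequence, the blind forecast that H3-O8 would change before C5-C7 along the path stays open: the calculation does not settle it.

Past the saddle point I stop again and read the same four bonds.

75% into the stretch of the path in which the bonds change, the electronic energy at B3LYP-D3(BJ)/def2-SVP in the gas phase stands at 55.8 kcal/mol above the complex of the two partners; C5-C7 is 2.00 Å long (bond order 0.77), H3-O8 is 0.98 Å long (0.73), C5-C1 is 2.44 Å long (0.10), O3-H3 is 1.57 Å long (0.13). The point at 75% of that stretch is not the path's end: its energy stands 46.1 kcal/mol above the minimum at the product end of the path. Next comes a reaction energy in electronic energy between the minima at the two ends of the path at B3LYP-D3(BJ)/def2-SVP in the gas phase that comes to 9.7 kcal/mol. At this level and between these minima, the reaction lies further uphill than the forecaster's guess of close to thermoneutral. And how many stages does the path have? The blind forecast that the path would run in one stage holds: the path has a single stage.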